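In `N#CCC/[C:3]([CH2:2]CC#N)=[O+:9]/[O-:4]>>N#CCC/[C:3](=[CH:2]\CC#N)[O:9][OH:4]`, H2-O4 forms. H2-C2 breaks. As drawn, from left to right, this step is a 1,4-shift of a hydrogen from the syn alkyl group of a carbonyl oxide to its end oxygen.

What is the reactant? It is a carbonyl oxide, with C3 double-bonded to O9 and O9 singly bonded to O4. O9 carries the formal positive charge and O4 the formal negative one.

What sits at the reacting atoms? C3 carries two cyanoethyl groups, and C2 is the methylene carbon of one of them. Its four partners are H2, a second hydrogen, C3 and a cyanomethyl group.

What does the product look like? H2 passes from C2 to O4, which gives a hydroperoxide group on C3. C2-C3 rises to a double bond, and C3-O9 drops to a single bond. The product has no formal charges. C2 now bears one hydrogen and the cyanomethyl group, and C3 bears the hydroperoxide group and the remaining cyanoethyl group.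

Every barrier is taken from the reactant at its lowest located minimum; a solvent model enters by single points alone, on the geometries optimised in the gas phase; the level is B3LYP-D3(BJ)/def2-SVP throughout, and the kind of energy is electronic. For this step the calculation gives a barrier of 16.0 kcal/mol in the gas phase and of 17.6 kcal/mol in a conductor-like polarizable continuum model of toluene, and the shift is +1.6 kcal/mol. With 62 steps of this class counted, this change of medium moves the barrier by +1.0 kcal/mol in the median; +0.5 kcal/mol to +1.6 kcal/mol covers eight of ten steps; this step, itself counted, lies at the upper edge of that span. For a further step that belongs to this class, its barrier in the gas phase plus 1.0 kcal/mol stands for the one in the conductor-like model of toluene; the margin that goes with the estimate is 0.6 kcal/mol, the span's greatest distance from the median; the margin takes up the spread of the shift: how near a continuum model comes to a real solvent is another matter; with 0.6 kcal/mol of margin on 1.0 kcal/mol, eight cases of ten share the sign of the shift, while its size runs from +0.5 kcal/mol to +1.6 kcal/mol. Carried out on this step, the rule gives 16.0 kcal/mol plus 1.0 kcal/mol, that is 17.0 kcal/mol; computed in the conductor-like model of toluene, the barrier is 17.6 kcal/mol, and that leaves 0.6 kcal/mol, inside the margin; without the 1.0 kcal/mol of the rule the gap is 1.6 kcal/mol.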